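How high is the barrier of this step, and which of its numbers do I quote?

Start with the drawing, `C[Si](C)(C)C/[CH:6]=[CH:1]\[CH2:9][O:8][C:3]#[N:5]>>C[Si](C)(C)C[C@H:6]([CH:1]=[CH2:9])[N:5]=[C:3]=[O:8]`. C6 carries the trimethylsilylmethyl group and is joined by a double bond to C1. C1 is bonded to C9, a methylene group, and C9 is joined to O8. O8 carries the cyano group, with C3 triply bonded to N5.

Reading across the arrow, N5-C6 forms and O8-C9 breaks in the same step. C1-C6 drops to a single bond and C3-N5 to a double bond, while C9-C1 and C3-O8 each rise to a double bond. At the transition state the reacting atoms C6, C1, C9, O8, C3 and N5 form a ring of six atoms.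

The step drawn here, read from left to right, is a [3,3]-sigmatropic rearrangement of an allylic cyanate or thiocyanate to an isocyanate or isothiocyanate.

Now, what might one guess from the structures alone? The forecaster reasoned that the isocyanate should be far more stable than the cyanate. It argued that a carbon-oxygen single bond and a carbon-nitrogen triple bond would be traded for two strong double bonds. The forecaster concluded that the step should be strongly exothermic. The forecaster reasoned that the silicon could stabilise positive character developing at C6, and it expected that help to lower the barrier somewhat. It expected a low barrier for a pericyclic process.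

Now for the numbers. Here the level is ωB97M-V/def2-TZVP//B3LYP-D3(BJ)/def2-SVP in the gas phase, energies are told in electronic energy and a barrier is measured from the reactant at its lowest located minimum, save where something else is named. The climb to the saddle point comes out as a barrier of 17.4 kcal/mol at ωB97M-V/def2-TZVP//B3LYP-D3(BJ)/def2-SVP in the gas phase, in electronic energy, above the reactant at its lowest located minimum. The blind forecast of 22.0 kcal/mol for the barrier in electronic energy above the reactant at its lowest located minimum at ωB97M-V/def2-TZVP//B3LYP-D3(BJ)/def2-SVP in the gas phase came out 4.6 kcal/mol too high.

That is one number of several, so let us step through the kinds of energy. The first correction brings a barrier of 15.8 kcal/mol at ωB97M-V/def2-TZVP//B3LYP-D3(BJ)/def2-SVP in the gas phase, in electronic energy with zero-point energy, above the reactant at its lowest located minimum. Next comes a barrier of 15.7 kcal/mol at ωB97M-V/def2-TZVP//B3LYP-D3(BJ)/def2-SVP in the gas phase, in enthalpy, above the reactant at its lowest located minimum.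

The free energy of activation is the difference in Gibbs free energy between the saddle point and the reactant, at a given temperature and standard state. The calculation assigns the step a barrier of 15.9 kcal/mol at ωB97M-V/def2-TZVP//B3LYP-D3(BJ)/def2-SVP in the gas phase, in free energy (harmonic, 1 atm), above the reactant at its lowest located minimum. Changing the treatment of the low modes gives a barrier of 15.9 kcal/mol at ωB97M-V/def2-TZVP//B3LYP-D3(BJ)/def2-SVP in the gas phase, in free energy (low modes after Grimme, 1 atm), above the reactant at its lowest located minimum. Switching the standard state gives a barrier of 15.9 kcal/mol at ωB97M-V/def2-TZVP//B3LYP-D3(BJ)/def2-SVP in the gas phase, in free energy (harmonic, 1 M), above the reactant at its lowest located minimum. With both changes in place, the step has a barrier of 15.9 kcal/mol at ωB97M-V/def2-TZVP//B3LYP-D3(BJ)/def2-SVP in the gas phase, in free energy (low modes after Grimme, 1 M), above the reactant at its lowest located minimum.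

Now keep the structures and change the method: with the saddle point and the minima on both sides kept as optimised at B3LYP-D3(BJ)/def2-SVP, the barrier in electronic energy above the reactant at its lowest located minimum in the gas phase comes to 14.4 kcal/mol at B3LYP-D3(BJ)/def2-SVP, 14.0 kcal/mol at B3LYP/6-31G(d), 16.6 kcal/mol at ωB97X-D/6-311+G(d,p), 20.3 kcal/mol at ωB97X-D/def2-SVP and 17.4 kcal/mol at ωB97M-V/def2-TZVP. Taking the shifts one at a time, from B3LYP-D3(BJ)/def2-SVP to B3LYP/6-31G(d)//B3LYP-D3(BJ)/def2-SVP the barrier, counted from the reactant at its lowest located minimum, moves by 0.4 kcal/mol: the two values count as about the same; both barriers are in electronic energy in the gas phase. Next, from B3LYP-D3(BJ)/def2-SVP to ωB97X-D/6-311+G(d,p)//B3LYP-D3(BJ)/def2-SVP the barrier, counted from the reactant at its lowest located minimum, rises by 2.2 kcal/mol; both barriers are in electronic energy in the gas phase. The third comparison is this: from B3LYP-D3(BJ)/def2-SVP to ωB97X-D/def2-SVP//B3LYP-D3(BJ)/def2-SVP the barrier, counted from the reactant at its lowest located minimum, rises by 5.9 kcal/mol; both barriers are in electronic energy in the gas phase.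

Finally, where does the step lead? The path ends at a reaction energy of -22.7 kcal/mol at ωB97M-V/def2-TZVP//B3LYP-D3(BJ)/def2-SVP in the gas phase, in electronic energy, between the minima at the two ends of the path. The step also has a reaction energy of -24.6 kcal/mol at ωB97M-V/def2-TZVP//B3LYP-D3(BJ)/def2-SVP in the gas phase, in electronic energy, between the reactant and the product, each at its lowest located minimum. The geometry's own method gives a reaction energy of -25.8 kcal/mol at B3LYP-D3(BJ)/def2-SVP in the gas phase, in electronic energy, between the minima at the two ends of the path. The blind forecast of -26.0 kcal/mol for the reaction energy in electronic energy between the reactant and the product, each at its lowest located minimum at ωB97M-V/def2-TZVP//B3LYP-D3(BJ)/def2-SVP in the gas phase came out 1.4 kcal/mol too low, which counts as a hit.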